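On seeing the two hydrocarbons, the forecaster thought of a transfer of two hydrogen atoms within one cyclic array. The drawn structures allow that reading. Partner A is `[CH2:5]=[CH:4]C`, which bears H5, C4, C5 and H4, and partner B is `C#C[C:7](=[CH2:1])C`, which bears C1 and C7. In `C[CH:4]=[CH2:5]` the hydrogen H4 stands on C4, the carbon that carries the methyl group, and H5 stands on the terminal carbon C5. In `C#C[C:7](C)=[CH2:1]` the carbon C7 carries a methyl group and the ethynyl group, and C1 is the methylene end. C5-H5 breaks and C4-H4 breaks, while H5-C1 forms and C7-H4 forms. What is left of the one molecule is `C#CC`, and the other becomes `C#CC(C)C`.

The forecaster reasoned that strong bonds from carbon to hydrogen would have to be stretched before the new ones could pay anything back. It reasoned that the change from alkene to alkyne should cost more than the saturation of the other double bond returns, and that this should add to the barrier. The forecaster thought that the substituted carbon C7 should receive its hydrogen later than the methylene end receives the other. C4-H4 was therefore expected to be the more stretched of the two breaking bonds. The saddle point itself was expected to be central.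

The geometry comes before any energy. The reacting atoms form a ring of six at the transition state, and the optimised saddle point carries a single imaginary frequency of 1413i cm-1. For the hydrogen that leaves the terminal carbon, the path starts with C5-H5 measuring 1.09 Å at the reactant end of the path, and the saddle point has C5-H5 measuring 1.50 Å at the transition state. On this length, the forecast of 1.39 Å for C5-H5 came out 0.11 Å too short, which counts as a hit. The other hydrogen starts with C4-H4 measuring 1.10 Å at the reactant end of the path, and the optimised structure shows C4-H4 measuring 1.33 Å at the transition state. The forecast of 1.42 Å for C4-H4 came out 0.09 Å too long, which counts as a hit. The guess that C4-H4 would be the more stretched of the two breaking bonds did not hold, however: C5-H5 is stretched further. On the receiving side, H5-C1 at the transition state, 1.26 Å, is shorter than C7-H4, 1.39 Å.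

How far has each bond come by then? A convention is needed for that question: charges are IAO charges and bond orders are Wiberg bond orders in the IAO basis. For the pair of bonds that share H5, C5-H5 stands at 65% of its change in bond order at the transition state, and H5-C1 stands at 63% of its change in bond order. For the pair that share H4, C4-H4 stands at 50% of its change in bond order, and C7-H4 stands at 47% of its change in bond order. Over the whole set, the four forming and breaking bonds have made 56% of their change in bond order on average. As to where the saddle point lies between the two ends, the blind forecast that the transition state would be central holds: the saddle point is central.

The energies remain, and they too need a convention: unless something else is named, an energy here is an electronic energy at B3LYP-D3(BJ)/def2-SVP in the gas phase, and a barrier is counted from the complex of the two partners. Between its two ends the path has a 15.4 kcal/mol reaction energy in electronic energy between the minima at the two ends of the path at B3LYP-D3(BJ)/def2-SVP in the gas phase. Single points on the same geometries yield a 61.7 kcal/mol barrier in electronic energy above the complex of the two partners at M06-2X/def2-TZVP//B3LYP-D3(BJ)/def2-SVP in the gas phase and a 62.8 kcal/mol barrier in electronic energy above the complex of the two partners at ωB97M-V/def2-TZVP//B3LYP-D3(BJ)/def2-SVP in the gas phase. At the level of the geometries themselves the calculation finds a 56.9 kcal/mol barrier in electronic energy above the complex of the two partners at B3LYP-D3(BJ)/def2-SVP in the gas phase. Against that number, the blind forecast of 52.0 kcal/mol for the barrier in electronic energy above the complex of the two partners at B3LYP-D3(BJ)/def2-SVP in the gas phase came out 4.9 kcal/mol too low.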